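Looking at `n1c(ncn1C[C@H](C[N:4](CCC[CH2:7][Br:6])[C@@H]1CCN(c2c(Cl)c3n(C4CC4)cc(C(=O)O)c(c3cc2F)=O)C1)O)S>>c1c(F)c(N2C[C@@H](CC2)[N+:4]2(C[C@@H](Cn3cnc(n3)S)O)[CH2:7]CCC2)c(c2c1c(c(C(=O)O)cn2C1CC1)=O)Cl.[Br-:6]`, the forecaster thought that two neutral ends would become a separated cation and anion.

In kind, the step is a displacement of bromide by an amine of the same chain, which closes a ring.

What should such a closure cost? The forecaster reasoned that the developing charge would make the step intrinsically costly. It also reasoned that several features should lower that cost. N4 was thought to be a fairly basic trialkyl amine nitrogen. The forecaster judged C7 an easy target as an unhindered primary carbon, and it expected bromide to be a good leaving group. The forecaster thought that the five-membered closure would be favourable. It argued that the short tether would bend the nitrogen-carbon-bromine angle somewhat away from linear. The neighbouring hydroxyl group might help the departing bromide, and the forecaster reasoned that this gain should grow towards the transition state. The nearby positive charge should keep the ion pair tightly bound. From this balance of cost and relief the forecaster guessed a figure for the barrier.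

What should the two changing bonds look like at the transition state? The forecaster expected a late transition state with C7-Br6 clearly stretched. It reasoned that the tether and the late bromide departure would keep the nitrogen somewhat back, so that N4-C7 should stay longer than the final bond. The forecaster guessed one length for each of the two bonds.

What is the barrier?

OrbMol v2 (a neural network potential) produced the structures and energies. Barriers start from the reactant-side minimum, as gas-phase free energy (Grimme's treatment of low modes, at 298 K and 1 atm), except where stated. The ring closure has a barrier of 28.1 kcal/mol. The blind forecast of 22.0 kcal/mol for the barrier turned out 6.1 kcal/mol too low. For the step as a whole, the computation shows a reaction energy of -2.5 kcal/mol from start to end of the path, the products lying together as an ion pair. The barrier rests on one starting conformer.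

What do the bonds show at the saddle point? The Wiberg bond orders were taken from GFN2-xTB. The computed structure there has an N4-C7 bond order of 0.35 at the transition state and a C7-Br6 bond order of 0.54.

And the lengths? The bond to bromine comes in with C7-Br6 of length 1.95 Å at the path's start. The saddle point has C7-Br6 of length 2.52 Å at the transition state. The forecast of 2.55 Å for C7-Br6 proved 0.03 Å too long.

The new ring bond remains. The product shows N4-C7 at 1.53 Å at the product end of the path, and the computed saddle point shows N4-C7 measuring 2.00 Å at the saddle point. The guess of 2.05 Å for N4-C7 turned out 0.05 Å too long. The potential was fitted to ωB97M-V in def2-TZVPD.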